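Read the bonds to be made and broken, label by label, off this reaction: `[OH:5][CH3:8].[H]/N=N\[C:6](C)=[N:2]\[H]>>[O:5]=[CH2:8].[H]/N=N\[CH:6](C)[NH2:2]`. A class here gathers steps in which the same bonds change; in this step a carbon-hydrogen bond forms, a hydrogen-nitrogen bond forms, a carbon-hydrogen bond breaks, a hydrogen-oxygen bond breaks, a carbon-oxygen single bond becomes a double bond and a carbon-nitrogen double bond becomes a single bond; its fellow members are steps that start from two molecules, from a public data set, recomputed here. In the steps of one class the same bonds change and the same ones share an atom; the members have at most 8 non-hydrogen atoms.

What do you have on the left? Methanol, with H5 on O5 and H8 on C8, and two further hydrogens on C8. Its partner is an imine: C6 carries a methyl group and a diazenyl group, a nitrogen-nitrogen double bond that ends in a hydrogen, and C6 is double-bonded to N2, which bears one hydrogen. Which bonds must go? You break C8-H8 and O5-H5, both inside the methanol. Where do those two hydrogens land? H8 lands on the imine carbon, where H8-C6 forms, and H5 lands on the imine nitrogen, where H5-N2 forms. What happens between the heavy atoms? C8-O5 rises to a double bond, and C6-N2 drops to a single bond. How many atoms take part? Walk through C6, H8, C8, O5, H5 and N2: at the saddle point these reacting atoms form a ring of six atoms. And what is new on the right? You get formaldehyde, and beside it an amine in which C6 now bears the former H8 and N2 has become an amino group bearing the former H5.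

Both barriers are electronic energies in the gas phase, counted from the separated molecules, on geometries from B3LYP-D3(BJ)/def2-SVP. +10.2 kcal/mol: by so much this step's barrier moves from B3LYP-D3(BJ)/def2-SVP, 20.8 kcal/mol, to ωB97M-V/def2-TZVP, 31.0 kcal/mol. The class's own record, 31 steps computed alike: a median move of +10.7 kcal/mol, eight of ten from +9.0 kcal/mol to +11.2 kcal/mol: this step lies inside that span. A next step of this class computed alike: its barrier at B3LYP-D3(BJ)/def2-SVP plus the class's median, give or take 1.7 kcal/mol, is what to expect at ωB97M-V/def2-TZVP: it held in eight of ten or more of these steps. Taken as it is, this step's barrier at B3LYP-D3(BJ)/def2-SVP misses the one at ωB97M-V/def2-TZVP by 10.2 kcal/mol; with the median added it reads 31.5 kcal/mol and misses by 0.5 kcal/mol: within the allowance. This step is itself among the 31 steps counted.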